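`O=[C:3]=[C:6](Cl)Cl.C[C:9]#[C:2]C(F)F`

C6-C2 and C3-C9 are the two bonds that have to be made in `O=[C:3]=[C:6](Cl)Cl.C[C:9]#[C:2]C(F)F>>C[C:9]1=[C:2](C(F)F)[C:6](Cl)(Cl)[C:3]1=O`. Of the bonds already there, none breaks outright: the double bond C6-C3 drops to a single bond, and the triple bond C9-C2 ends up as a double bond. As drawn, from left to right, this step is a [2+2] cycloaddition of a ketene with an alkyne to a cyclobutenone. Partner A is `O=[C:3]=[C:6](Cl)Cl`, which bears C3 and C6, and partner B is `C[C:9]#[C:2]C(F)F`, which bears C2 and C9.

Before asking for any numbers, I like to go round the drawing and see what sits on each reacting carbon. C3 carries the oxygen and C6 carries the two chlorines. On the other molecule, C9 carries a methyl group and C2 carries a difluoromethyl group. The new bonds tie C3 to C9 and C6 to C2, and the product, `CC1=C(C(F)F)C(Cl)(Cl)C1=O`, has a ring of four carbons with the ketone inside it. The two ends of the triple bond carry different groups, and the two ends of the double bond do as well. That leaves some plain questions. How far apart are the atoms at the top of the climb? Do both new bonds come along at one pace, or does one of them get going on its own? Which partner hands electrons to the other? And what does the whole thing cost?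

Start with the geometry, where the optimised structure has 2.74 Å for C6-C2 and 1.73 Å for C3-C9 at the transition state. For comparison, the finished ring has C6-C2 at 1.51 Å at the product end of the path and C3-C9 at 1.50 Å.

To go beyond distances, we need a measure of bonding, and here the charges are IAO charges and the bond orders are of Wiberg's kind, in the IAO basis, at B3LYP-D3(BJ)/def2-SVP. Which of the two new bonds has come further? C3-C9 is further along than C6-C2 at the transition state. In numbers, C3-C9 has covered 56% of the way to its product bond order at the transition state, and C6-C2 has covered 14% of the way to its product bond order. The two old bonds carry a bond order of 1.38 for C6-C3 and a bond order of 2.21 for C9-C2.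

Where does this point lie between the two ends? On average the two forming bonds stand at 35% of their change in bond order, with a synchronicity of 0.41 at the transition state. This is an early transition state.

Now the electrons. Partner B has given up 0.24 e of charge at the transition state, and partner A has taken up 0.24 e of charge at the transition state. Partner A has C3 with a charge of 0.42 e at the reactant end of the path and C3 with a charge of 0.31 e at the transition state. Partner B has C2 with a charge of -0.11 e at the reactant end of the path and C2 with a charge of 0.03 e at the transition state.

That leaves the cost. The level is ωB97M-V/def2-TZVP//B3LYP-D3(BJ)/def2-SVP in the gas phase, the energies are given in electronic energy and a barrier is counted from the complex of the two partners, unless something else is named. The calculation puts this step at a 24.8 kcal/mol barrier above the complex of the two partners, in electronic energy at ωB97M-V/def2-TZVP//B3LYP-D3(BJ)/def2-SVP in the gas phase. And where does it end? The step closes with a reaction energy that comes to -51.8 kcal/mol between the minima at the two ends of the path, in electronic energy at ωB97M-V/def2-TZVP//B3LYP-D3(BJ)/def2-SVP in the gas phase.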